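Which groups sit on the reacting atoms? In `O=S(=O)(c1ccccc1)[CH:6]=[N+:3]=[N-:5]` the carbon C6 carries a phenylsulfonyl group and one hydrogen, and it is bonded to N3, which is bonded to the terminal N5. In `CO[C:8]#[CH:7]` the alkyne carbon C8 carries a methoxy group and C7 carries one hydrogen. The product is `CO[C:8]1=[CH:7][C@H:6](S(=O)(=O)c2ccccc2)[N:3]=[N:5]1`. C6-C7 and N5-C8 are the two new bonds. The product holds a ring of five atoms.

The step drawn here, read from left to right, is a 1,3-dipolar cycloaddition of a diazo compound to an alkyne.

How high should the barrier be, and how much energy should the step release? From the structures one would expect the two substituents to work in each other's favour. The forecaster reasoned that the phenylsulfonyl group should draw on the diazo unit and make N5 electrophilic. It thought that the methoxy group should push charge into the alkyne. It expected this pairing to bring the barrier down. The forecaster argued that two pi bonds should become two sigma bonds in a new ring. It assumed that this change should release energy. It also reasoned that a diazo reactant already eased by its sulfonyl group should hold that release in check.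

What does the calculation give for the climb? Energies are given in electronic energy at ωB97M-V/def2-TZVP//B3LYP-D3(BJ)/def2-SVP in the gas phase, unless something else is named, and a barrier is counted from the separated molecules. The saddle point lies at an 18.9 kcal/mol barrier in electronic energy above the separated molecules at ωB97M-V/def2-TZVP//B3LYP-D3(BJ)/def2-SVP in the gas phase. The blind forecast of 14.0 kcal/mol for the barrier in electronic energy above the separated molecules at ωB97M-V/def2-TZVP//B3LYP-D3(BJ)/def2-SVP in the gas phase came out 4.9 kcal/mol too low.

Is that the only possible count? A second starting point yields a 24.9 kcal/mol barrier in electronic energy above the complex of the two partners at ωB97M-V/def2-TZVP//B3LYP-D3(BJ)/def2-SVP in the gas phase. How far apart do the two zeros lie? Counted from the complex of the two partners the barrier in electronic energy at B3LYP-D3(BJ)/def2-SVP in the gas phase is 8.3 kcal/mol higher than counted from the separated molecules. The depth of the complex is no sharp number here: in a double-zeta basis close partners borrow each other's basis functions, and that lowers both the complex and the transition state by a few kcal/mol against the separated molecules.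

What happens when the structures stay as they are and only the method changes? With the saddle point and the minima on both sides kept as optimised at B3LYP-D3(BJ)/def2-SVP, the barrier in electronic energy above the separated molecules in the gas phase comes to 11.8 kcal/mol at B3LYP-D3(BJ)/def2-SVP, 17.2 kcal/mol at ωB97X-D/6-311+G(d,p), 16.3 kcal/mol at ωB97X-D/def2-SVP and 18.9 kcal/mol at ωB97M-V/def2-TZVP. Two of these methods can be set directly against the reference. Set against B3LYP-D3(BJ)/def2-SVP, ωB97X-D/def2-SVP//B3LYP-D3(BJ)/def2-SVP raises the barrier, counted from the separated molecules, by 4.4 kcal/mol, both in electronic energy in the gas phase. Set against B3LYP-D3(BJ)/def2-SVP, ωB97X-D/6-311+G(d,p)//B3LYP-D3(BJ)/def2-SVP raises the barrier, counted from the separated molecules, by 5.3 kcal/mol, both in electronic energy in the gas phase.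

A continuum around the molecules is the last thing varied. Going from the gas phase to the SMD (solvation model based on density) continuum model of toluene at B3LYP-D3(BJ)/def2-SVP, in electronic energy, moves the barrier, counted from the separated molecules, by 0.1 kcal/mol, which counts as about the same. Next, going from the gas phase to a conductor-like polarizable continuum model of toluene at B3LYP-D3(BJ)/def2-SVP, in electronic energy, raises the barrier, counted from the separated molecules, by 1.6 kcal/mol. Finally, going from the gas phase to a conductor-like polarizable continuum model of acetonitrile at B3LYP-D3(BJ)/def2-SVP, in electronic energy, raises the barrier, counted from the separated molecules, by 2.8 kcal/mol.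

Where does the step lead? The path ends with a reaction energy of -59.9 kcal/mol in electronic energy between the minima at the two ends of the path at ωB97M-V/def2-TZVP//B3LYP-D3(BJ)/def2-SVP in the gas phase. The reference method has a reaction energy of -59.0 kcal/mol in electronic energy between the minima at the two ends of the path at B3LYP-D3(BJ)/def2-SVP in the gas phase. The step shows a reaction energy of -66.0 kcal/mol in electronic energy between the separate, relaxed molecules of the two sides at ωB97M-V/def2-TZVP//B3LYP-D3(BJ)/def2-SVP in the gas phase. The blind forecast of -38.0 kcal/mol for the reaction energy in electronic energy between the separate, relaxed molecules of the two sides at ωB97M-V/def2-TZVP//B3LYP-D3(BJ)/def2-SVP in the gas phase came out 28.0 kcal/mol too high.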